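Start with what sits on the reacting atoms: two acetoxymethyl arms on one alkene carbon and an azide on the allylic methylene, all drawn in `CC(=O)OC[C:9](COC(C)=O)=[CH:6][CH2:7][N:8]=[N+:1]=[N-:3]>>CC(=O)OC[C:9](COC(C)=O)([CH:6]=[CH2:7])[N:3]=[N+:1]=[N-:8]`.

The step drawn here, read from left to right, is a [3,3]-sigmatropic shift of an allylic azide (Winstein rearrangement).

What is the molecule on the left? It is an open-chain azide with a carbon-carbon double bond between C9 and C6. C9 bears the two arms and no hydrogen. How does each arm reach C9? Through its methylene carbon, and the ester oxygen of the acetate stands on that same methylene. C6 bears one hydrogen and is joined to C7, a methylene carbon. C7 holds the azide through N8, and the chain of nitrogens runs N8, N1, N3, with N3 at the free end.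

And the molecule on the right? It is an isomer of the first, an azide with a vinyl group. C9 holds four groups here: the two arms, the vinyl group and the azide. The vinyl group is made of C6 and C7, and C7 is its terminal methylene. The azide is attached through N3, and N8 is the free end. The negative formal charge of the azide stands on N3 on the left and on N8 on the right.

Which bonds are new, and which are gone? N3-C9 forms, a new carbon-nitrogen bond. N8-C7 breaks. C7-C6 rises to a double bond, and C6-C9 drops to a single bond.

Electronic energies in the gas phase are used throughout; only the level of the energy changes: the geometries are those of B3LYP-D3(BJ)/def2-SVP; a reaction energy is the difference between the reactant and the product, each at its lowest located minimum.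

At M06-2X/def2-TZVP this step's reaction energy is -1.0 kcal/mol; at ωB97M-V/def2-TZVP it is -1.7 kcal/mol; that is a shift of -0.7 kcal/mol.

Over 108 counted steps of this class, the shift has a median of -0.7 kcal/mol, eight of ten from -1.0 kcal/mol to -0.1 kcal/mol; this step is among those counted and lies inside that span.

With a further step of this class in hand, the reaction energy at ωB97M-V/def2-TZVP is estimated as the one at M06-2X/def2-TZVP less 0.7 kcal/mol, usually to within 0.6 kcal/mol, that span's farthest reach from its median; the margin is on the shift between the two levels alone, not on how accurate either level is.

On this step -1.0 kcal/mol less 0.7 kcal/mol gives -1.7 kcal/mol, which is the value computed at ωB97M-V/def2-TZVP to the tenth.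

How often such an estimate holds was counted on some computed cases of the class; for further cases it may hold less often.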